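The bonds to be made and broken are read off the labelled reaction: `Fc1ccc([C:9]#[N+:7][O-:3])cc1.C[C:1](C=O)=[CH2:6]>>C[C@@:1]1(C=O)[O:3][N:7]=[C:9](c2ccc(F)cc2)[CH2:6]1`. As drawn, from left to right, this step is a 1,3-dipolar cycloaddition of a nitrile oxide to an alkene. Two bonds have to be made, C9-C6 and O3-C1. The remaining changes are changes of bond order between atoms that stay joined: C9-N7 drops to a double bond, and C6-C1 drops to a single bond. O3 and N7 are joined by a single bond as drawn on both sides of the arrow.

The nitrile oxide `[O-:3][N+:7]#[C:9]c1ccc(F)cc1` presents a chain of three reacting atoms, C9, N7 and O3. C9 is the carbon end of this chain and carries a phenyl ring with a fluorine atom at the para position. N7, in the middle, bears the formal positive charge. O3, the oxygen end, is terminal and bears the formal negative charge. The alkene `[CH2:6]=[C:1](C)C=O` is methacrolein. Its C1 carries a methyl group and a formyl group, whereas C6 is a methylene end with two hydrogen atoms. The labels pair the ends of the two molecules: the carbon end C9 meets the methylene end C6, and the oxygen end O3 meets the substituted carbon C1. The fluorine atom, the methyl group and the formyl group stand outside the list of changing bonds, and each is drawn unchanged on the product side. C6 keeps its two hydrogen atoms.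

At the saddle point the reacting atoms form a ring of five atoms, and the carbonyl of the formyl group is s-cis to the reacting C6-C1 double bond.

The product `C[C@:1]1(C=O)[CH2:6][C:9](c2ccc(F)cc2)=[N:7][O:3]1` has a new five-membered ring of C1, O3, N7, C9 and C6, and it carries no formal charges. C1 now bears four different groups, the methyl group, the formyl group, O3 and C6, and is drawn with one configuration.

B3LYP-D3(BJ)/def2-SVP for energies, geometries and harmonic frequencies alike, ideal gases at 298.15 K and 1 atm each; in this class two molecules meet at the saddle point, and barriers count from the separated molecules. A Gibbs free energy of activation adds to the electronic barrier the changes in zero-point energy, thermal enthalpy and, times minus the temperature, entropy. The barrier goes from 7.0 kcal/mol in electronic energy to 19.5 kcal/mol in free energy: by +12.5 kcal/mol. The entropy term alone comes to +12.1 kcal/mol: at the saddle point two molecules move as one unit, and free motion has turned into vibration. Over 1,460 counted reactions of the class: a median of +13.2 kcal/mol, +11.6 kcal/mol to +14.5 kcal/mol for four in five; here it lies inside that range. A margin of 1.6 kcal/mol around the electronic barrier plus 13.2 kcal/mol took in at least four in five of these reactions: keep it for a further reaction. 7.0 kcal/mol plus 13.2 kcal/mol makes 20.2 kcal/mol; computed: 19.5 kcal/mol; the gap, 0.7 kcal/mol, lies inside the margin.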